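How high is the barrier for `C[S@@:9](=[N:4]C(=O)c1ccoc1)[C:7](C)(C)[CH3:8]>>C[S:9][NH:4]C(=O)c1ccoc1.C[C:7](C)=[CH2:8]`, and what does its transition state look like?

The first thing the forecaster thought was that the nitrogen on sulfur should act as an internal base toward a methyl hydrogen. It reasoned that sulfur would carry positive character and that its bond to the tertiary carbon would be weak. A tertiary centre should make the departure of sulfur easy, and the alkene should be stable enough to lower the barrier. The acyl group was thought to leave the nitrogen only moderately basic, and that should slow the transfer of the proton. The forecaster judged that these effects would fix the height of the barrier. It pictured C7-S9 stretched beyond its normal length but still unbroken at the transition state. It expected H8 to sit between C8 and N4 and somewhat closer to N4. The forecaster concluded that the transition state would stand in the middle of the path.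

Now read the drawing. S9 bears a methyl group, C7 of the tert-butyl group and a double bond to N4, and N4 bears the acyl group. H8 starts on C8, one of the methyl carbons on C7. H8-N4 forms, H8-C8 and C7-S9 break, C8-C7 rises to a double bond, and S9-N4 drops to a single bond.

As drawn, from left to right, this step is a syn elimination of a sulfilimine over five centres, the nitrogen taking the beta hydrogen, giving an alkene and a sulfenamide.

The saddle point has a single imaginary frequency of 641i cm-1. H8-N4 makes up 59% of the stretching of the three forming and breaking bonds in the imaginary mode, H8-C8 makes up 38% of the stretching of the three forming and breaking bonds in the imaginary mode and C7-S9 makes up 2% of the stretching of the three forming and breaking bonds in the imaginary mode.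

Bond lengths frame the next question: the path runs between H8-C8 at 1.10 Å at the reactant end of the path, C7-S9 at 1.87 Å and H8-N4 at 1.02 Å at the product end of the path. At the saddle point the optimised structure has H8-N4 at 1.45 Å at the transition state. The forecast of 1.35 Å for H8-N4 came out 0.10 Å too short, which counts as a hit. On the carbon side of the same hydrogen stands H8-C8 at 1.26 Å. The forecast that H8 would sit somewhat closer to N4 does not hold: it sits closer to C8. The carbon-sulfur distance comes to C7-S9 at 2.51 Å. The forecast of 2.35 Å for C7-S9 came out 0.16 Å too short.

Next comes the yardstick for progress: the bond orders are of Wiberg's kind, in the IAO basis and the charges are IAO charges, at B3LYP-D3(BJ)/def2-SVP. The saddle point carries a bond order of 0.33 for H8-N4 at the transition state, a bond order of 0.57 for H8-C8 and a bond order of 0.38 for C7-S9. Between the two carbons there is a bond order of 1.30 for C8-C7. The bond order of C7-S9 at the transition state, 0.38, is smaller than that of H8-C8, 0.57. Along the path H8-C8 and H8-N4 change together, and the path runs in one stage.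

Charges are worth a look at the two heteroatoms. S9 carries a charge of 0.84 e on S9 at the reactant end of the path, then a charge of 0.47 e on S9 at the transition state. N4 carries a charge of -0.70 e on N4 at the reactant end of the path, then a charge of -0.56 e on N4 at the transition state.

How far has each bond come? H8-N4 stands at 37% of its change in bond order, H8-C8 stands at 40% of its change in bond order and C7-S9 stands at 57% of its change in bond order. C7-S9 is further along than H8-N4 at the transition state, and H8-C8 and H8-N4 are about equally far along at the transition state. On average the three forming and breaking bonds stand at 45% of their change in bond order at the transition state. The blind forecast that the transition state would be central holds: this is a central transition state.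

That leaves the energies. Unless something else is named, barriers are counted from the reactant at its lowest located minimum and given in electronic energy, in the gas phase, at ωB97M-V/def2-TZVP//B3LYP-D3(BJ)/def2-SVP. For the step as a whole the calculation has a reaction energy of 2.7 kcal/mol at ωB97M-V/def2-TZVP//B3LYP-D3(BJ)/def2-SVP in the gas phase, in electronic energy, between the separate, relaxed molecules of the two sides. The climb to the saddle point remains. With the saddle point and the minima on both sides kept as optimised at B3LYP-D3(BJ)/def2-SVP, the barrier in electronic energy above the reactant at its lowest located minimum in the gas phase comes to 20.8 kcal/mol at B3LYP-D3(BJ)/def2-SVP, 25.2 kcal/mol at B3LYP-D3(BJ)/def2-TZVP, 28.7 kcal/mol at M06-2X/6-311+G(d,p), 23.5 kcal/mol at PBE0-D3(BJ)/def2-SVP and 33.0 kcal/mol at ωB97M-V/def2-TZVP. The blind forecast of 27.0 kcal/mol for the barrier in electronic energy above the reactant at its lowest located minimum at ωB97M-V/def2-TZVP//B3LYP-D3(BJ)/def2-SVP in the gas phase came out 6.0 kcal/mol too low.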